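Two bonds have to be made in `C[CH:2]=[N+:6]=[N-:8].C1C[CH:7]=[C:4](C2OCCO2)C1>>C[C@H:2]1[N:6]=[N:8][C@:4]2(C3OCCO3)CCC[C@H:7]12`: C2-C7 and N8-C4. C2-N6 drops to a single bond, and C7-C4 drops to a single bond. What do these labels stand for in the reactants? C2 bears a methyl group and is bonded to N6, which is bonded to N8. C7 and C4 are the two alkene carbons of a carbon ring of five atoms, and C4 also carries a ring of five atoms with two oxygens in it.

As drawn, from left to right, this step is a 1,3-dipolar cycloaddition of a diazo compound to an alkene.

At the saddle point the reacting atoms form a ring of five atoms. What has to be known before any height for this saddle point can be read? The level behind the geometries, for a start. The saddle point and the minima on both sides were optimised at B3LYP-D3(BJ)/def2-SVP, and every other level here is a single point on those geometries. The setting, unless another is named: electronic energy, B3LYP-D3(BJ)/def2-SVP, the gas phase, with a barrier measured from the separated molecules.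

A sceptic now asks how much one figure at one level can say about another level. How large is each shift, and in which direction does it go? Take first the level with the same functional and a new basis set: from B3LYP-D3(BJ)/def2-SVP to B3LYP-D3(BJ)/def2-TZVP//B3LYP-D3(BJ)/def2-SVP the barrier, counted from the separated molecules, rises by 3.4 kcal/mol; both barriers are in electronic energy in the gas phase. Next comes a new functional on the old basis set: from B3LYP-D3(BJ)/def2-SVP to ωB97X-D/def2-SVP//B3LYP-D3(BJ)/def2-SVP the barrier, counted from the separated molecules, rises by 3.3 kcal/mol; both barriers are in electronic energy in the gas phase. With both names new, from B3LYP-D3(BJ)/def2-SVP to ωB97X-D/def2-TZVP//B3LYP-D3(BJ)/def2-SVP the barrier, counted from the separated molecules, rises by 6.6 kcal/mol; both barriers are in electronic energy in the gas phase.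

Shifts need a reference, and the reader still lacks the heights themselves. What are they, level by level? The reference for those shifts is a 7.4 kcal/mol barrier above the separated molecules, in electronic energy at B3LYP-D3(BJ)/def2-SVP in the gas phase. Next in the same order comes a 10.8 kcal/mol barrier above the separated molecules, in electronic energy at B3LYP-D3(BJ)/def2-TZVP//B3LYP-D3(BJ)/def2-SVP in the gas phase. Then the calculation has a 10.7 kcal/mol barrier above the separated molecules, in electronic energy at ωB97X-D/def2-SVP//B3LYP-D3(BJ)/def2-SVP in the gas phase. The last of the four levels shows a 14.0 kcal/mol barrier above the separated molecules, in electronic energy at ωB97X-D/def2-TZVP//B3LYP-D3(BJ)/def2-SVP in the gas phase.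

One question remains open: what separates the two ends of the step, the reactants and the drawn product, at each of these levels? The series opens with a reaction energy that comes to -41.2 kcal/mol between the separate, relaxed molecules of the two sides, in electronic energy at B3LYP-D3(BJ)/def2-SVP in the gas phase. The next value is a reaction energy that comes to -35.5 kcal/mol between the separate, relaxed molecules of the two sides, in electronic energy at B3LYP-D3(BJ)/def2-TZVP//B3LYP-D3(BJ)/def2-SVP in the gas phase. Third comes a reaction energy that comes to -48.4 kcal/mol between the separate, relaxed molecules of the two sides, in electronic energy at ωB97X-D/def2-SVP//B3LYP-D3(BJ)/def2-SVP in the gas phase. The series closes with a reaction energy that comes to -43.3 kcal/mol between the separate, relaxed molecules of the two sides, in electronic energy at ωB97X-D/def2-TZVP//B3LYP-D3(BJ)/def2-SVP in the gas phase.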